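`C[C:5]1=[CH:3][CH2:1][CH:2]=[C:10](c2ccc(Cl)cc2)[CH2:11]1`

The groups next to the reacting atoms stand on C5 and C10 in `C[C:5]1=[CH:3][CH2:1][CH:2]=[C:10](c2ccc(Cl)cc2)[CH2:11]1>>C[c:5]1[cH:3][cH:1][cH:2][c:10](-c2ccc(Cl)cc2)[cH:11]1.[H][H]`: a methyl group on C5 and a para-chlorophenyl group on C10. As drawn, from left to right, this step is a loss of dihydrogen from a cyclohexa-1,4-diene to an arene.

What is the molecule on the left? It is a six-membered carbon ring with two double bonds, C3-C5 and C2-C10. Between them lie two methylene carbons, C1 and C11, opposite each other in the ring. C1 carries H1 and a second hydrogen, and C11 carries H11 and a second hydrogen. C11 is bonded to the two substituted carbons, C5 and C10. C1 is bonded to C3 and C2, each of which bears one hydrogen.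

What stands on the right? There are two molecules. One is the arene, with its methyl and para-chlorophenyl groups meta to each other on the ring. The other is dihydrogen, made of H1 and H11.

Which bonds change? H1-H11 is the new bond, while C1-H1 and C11-H11 are lost. Drawn in the arene, C1-C3, C1-C2, C5-C11 and C11-C10 gain double-bond character, and C3-C5 and C2-C10 lose part of theirs.

A reaction energy is the difference between the separate, relaxed molecules of the two sides; the energies are electronic, in the gas phase; only the level of the energy changes: the geometries are those of B3LYP-D3(BJ)/def2-SVP. This step's reaction energy is -0.4 kcal/mol at B3LYP-D3(BJ)/def2-SVP and 2.0 kcal/mol at ωB97M-V/def2-TZVP: a shift of +2.4 kcal/mol; the two levels give the reaction energy opposite signs. In this class, with 117 steps counted, the same change of level shifts the reaction energy by +2.7 kcal/mol in the median, by +2.3 kcal/mol to +3.5 kcal/mol in eight of ten; this step, one of those counted, lies inside that span. Given a further step of the class, add 2.7 kcal/mol to the value at B3LYP-D3(BJ)/def2-SVP, and the result estimates its reaction energy at ωB97M-V/def2-TZVP, give or take 0.8 kcal/mol (how far the span above reaches from its median); that margin is on the change of level alone. This step by the rule: -0.4 kcal/mol plus 2.7 kcal/mol comes to 2.3 kcal/mol; at ωB97M-V/def2-TZVP the calculation gives 2.0 kcal/mol; the difference, 0.3 kcal/mol, is inside the margin.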